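`[CH:3]#[CH:5].COc1cccc([S:9][OH:7])c1>>COc1cccc([S@@:9]([CH:5]=[CH2:3])=[O:7])c1`

`[CH:3]#[CH:5].C1CC([S:9][OH:7])C1>>C1CC([S@:9]([CH:5]=[CH2:3])=[O:7])C1`

One class holds both reactions shown: taken from left to right as drawn, either one is a syn addition of a sulfenic acid to an alkyne over five centres, giving the vinyl sulfoxide.

The single change between the two reactions is the group on S9, which is 3-methoxyphenyl in the 3-methoxyphenyl member and cyclobutyl in the cyclobutyl member. The left-hand side of each reaction holds two molecules: ethyne, with C3 and C5 joined by a triple bond, and a sulfenic acid, in which S9 carries the varied group and O7, and O7 carries H7. The right-hand side of each holds one molecule, the vinyl sulfoxide. The bond changes are the same in both members. C3-H7 forms, and C5-S9 forms, which places H7 on C3 and joins the vinyl unit to sulfur through C5. O7-H7 breaks. C3-C5 is drawn as a triple bond on the left-hand side and as a double bond on the right-hand side, and the sulfur-oxygen bond is drawn single on the left-hand side and double on the right-hand side. The varied group in the 3-methoxyphenyl member is a six-membered ring with a methoxy group meta to the point of attachment, and in the cyclobutyl member it is a four-membered ring. On both sides of both reactions this group is bonded through one ring carbon directly to S9, an atom whose bonds change.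

Structures are not part of the comparison: reactants and products are the gas-phase ones in both media; which member has the lower, that is the more negative, reaction energy is said only for differences above 1.0 kcal/mol; right-hand side less left-hand side, taken between the separate, relaxed molecules of the two sides: that is either member's reaction energy; neither the kind of energy nor the level changes: each number is an electronic reaction energy at B3LYP-D3(BJ)/def2-SVP.

Taken in the gas phase, the reaction energy is -27.1 kcal/mol in the 3-methoxyphenyl member's case and -29.4 kcal/mol in the cyclobutyl member's: a difference of 2.3 kcal/mol, and the cyclobutyl member lies lower.

The 3-methoxyphenyl member has a reaction energy of -25.0 kcal/mol in a conductor-like polarizable continuum model of acetonitrile, the cyclobutyl member one of -28.1 kcal/mol; the difference comes to 3.1 kcal/mol, and the lower value belongs to the cyclobutyl member.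

The cyclobutyl member's reaction energy less the 3-methoxyphenyl member's equals the energy of an exchange on paper, in which the cyclobutyl member's reaction runs forwards and the 3-methoxyphenyl member's backwards.

On going from the gas phase to the conductor-like model of acetonitrile the reaction energy of the 3-methoxyphenyl member shifts by +2.1 kcal/mol, the one of the cyclobutyl member by +1.3 kcal/mol: the difference goes from -2.3 kcal/mol to -3.1 kcal/mol, a change of 0.8 kcal/mol.

Within the class (217 counted pairs from 172 reactions), signs aside, the median is 0.7 kcal/mol for a reaction energy's shift and 0.5 kcal/mol for a difference's change, and 0.9 kcal/mol bounds the change in eight pairs out of ten; ranking is possible in the gas phase for 144 pairs: in the conductor-like model of acetonitrile the ranking comes out the same in 133, opposite in none, too close to call in 11; this pair was itself counted.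

If the pair is a new one of this class, take the difference in the conductor-like model of acetonitrile to be its value in the gas phase: within 0.9 kcal/mol of that value eight times out of ten; the lower member stays the lower in 133 of 144 pairs that can be ranked; single reaction energies are shifted more, but less than twice as much: 0.7 kcal/mol against 0.5 kcal/mol in the median; the 0.9 kcal/mol reflects how the differences scatter, not how accurate the continuum model is.

This pair: a change of 0.8 kcal/mol in the difference, within the 0.9 kcal/mol that covers eight pairs in ten; in the gas phase as in the conductor-like model of acetonitrile, the lower reaction energy belongs to the cyclobutyl member.

How often such an estimate holds was counted on some computed cases of the class; for further cases it may hold less often.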